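`[CH:6]#[CH:2].C1CC1O[BH:5]OC1CC1`

Notes to self on this step, read off the drawing. Boron B5 carries H5 and two oxygen atoms. Each oxygen is bonded to a cyclopropyl group, a ring of three carbons. Facing it is acetylene: its carbons C6 and C2 are joined by a triple bond and each carries one hydrogen.

`[CH:6]#[CH:2].C1CC1O[BH:5]OC1CC1>>C1CC1O[B:5](OC1CC1)[CH:6]=[CH2:2]`

The step drawn here, read from left to right, is a hydroboration of an alkyne by a free monomeric borane, boron and hydrogen adding to one side over four centres.

The left side is two molecules, acetylene and the borane; the right side is one molecule, with a vinyl group on B5 beside the two cyclopropyloxy groups. Two bonds are new on the product side, C6-B5 and C2-H5, and one is gone, B5-H5. H5 passes from B5 to C2. C6-C2, triple in acetylene, is a double bond in the product. C6 now has three neighbours: B5, C2 and its own hydrogen. C2 carries two hydrogens, the former H5 and the one it had in acetylene, and is the methylene end of the vinyl group. B5 has C6 where H5 stood, and the product has no hydrogen on boron. The two carbons of acetylene carry the same groups, so the product is the same molecule whichever carbon takes boron.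

Reaction energies are differences between the separate, relaxed molecules of the two sides; the energies are electronic, in the gas phase; the geometries come from B3LYP-D3(BJ)/def2-SVP and stay the same at both levels. This step's reaction energy is -53.9 kcal/mol at B3LYP-D3(BJ)/def2-SVP and -49.3 kcal/mol at B3LYP-D3(BJ)/def2-TZVP; that is a shift of +4.6 kcal/mol. In this class, with 104 steps counted, shifts run from +4.0 kcal/mol to +5.3 kcal/mol in eight cases of ten, with a median of +4.4 kcal/mol; this step is among those counted and lies inside that span. On a further step of the class, the reaction energy at B3LYP-D3(BJ)/def2-TZVP is estimated as the one at B3LYP-D3(BJ)/def2-SVP plus 4.4 kcal/mol, with a margin of 0.9 kcal/mol, as far as that span reaches from the median; such a margin covers the move from one level to the other and says nothing of the error left at the second. For this step the rule yields -53.9 kcal/mol plus 4.4 kcal/mol, that is -49.5 kcal/mol; at B3LYP-D3(BJ)/def2-TZVP the calculation gives -49.3 kcal/mol; the difference, 0.2 kcal/mol, is inside the margin.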